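Start with what sits on the reacting carbons. The diene `COC/[CH:1]=[CH:2]/[CH:9]=[CH2:3]` carries a methoxymethyl group on C1, while its other end, C3, is a bare methylene. The two inner carbons, C2 and C9, each carry one hydrogen. The dienophile `O=C[C:7](Cl)=[CH2:6]` has both a chlorine and a formyl group on C7, and C6 is a bare methylene.

Two bonds form, and there are two ways to pair the ends. The meta paths join C3 to C7 and C1 to C6, as drawn for the exo case: `COC/[CH:1]=[CH:2]/[CH:9]=[CH2:3].O=C[C:7](Cl)=[CH2:6]>>COC[C@@H:1]1[CH:2]=[CH:9][CH2:3][C@@:7](Cl)(C=O)[CH2:6]1`. The ortho paths join C3 to C6 and C1 to C7, again drawn for the exo case: `COC/[CH:1]=[CH:2]/[CH:9]=[CH2:3].O=C[C:7](Cl)=[CH2:6]>>COC[C@H:1]1[CH:2]=[CH:9][CH2:3][CH2:6][C@:7]1(Cl)C=O`. Either way the product has a ring of six atoms. C9-C2 rises to a double bond, C3-C9 drops to a single bond, C2-C1 drops to a single bond and C6-C7 drops to a single bond. In the meta products the methylene C6 stands between C1 and C7, and in the ortho products C1 and C7 are bonded directly. Each pairing comes in two shapes, endo and exo, with the formyl group as the reference group. In endo it points towards the diene's two inner carbons, and in exo it points away from them. That makes four paths: exo meta, endo meta, exo ortho and endo ortho.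

The forecaster reasoned that the group on C1 would make C3 the most nucleophilic carbon of the diene. It reasoned that the aldehyde and the chlorine would make C6 the most electrophilic carbon of the dienophile. The forecaster argued that the ortho paths would let the C3-C6 bond lead and the C1-C7 bond lag. The forecaster expected that this would keep the methoxymethyl group away from the chlorine and the aldehyde. The forecaster judged that the meta paths would mismatch the two ends, and that both meta barriers would lie above both ortho barriers. The forecaster reasoned that exo would lie below endo in the ortho pair because the endo arrangement would push the chlorine against the group on C1. The forecaster reasoned that endo would lie below exo in the meta pair because the endo aldehyde should recover some stabilization.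

Unless something else is named, barriers are counted from the separated molecules and given in electronic energy, in the gas phase, at ωB97M-V/def2-TZVP//B3LYP-D3(BJ)/def2-SVP. The blind forecast that the barriers would rise in the order the exo ortho path, the endo ortho path, the endo meta path and the exo meta path holds as far as the calculation tells them apart: in rising order of the barrier in electronic energy above the separated molecules at ωB97M-V/def2-TZVP//B3LYP-D3(BJ)/def2-SVP in the gas phase: the endo meta path, 14.8 kcal/mol, and the endo ortho path, 14.9 kcal/mol, and the exo ortho path, 15.2 kcal/mol, about the same; the exo meta path, 17.3 kcal/mol.

What does each transition state look like? By bond order is meant the Wiberg bond order in the IAO basis, by charge the IAO charge, at B3LYP-D3(BJ)/def2-SVP. On each of the four paths the reacting atoms form a ring of six atoms.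

Take the exo meta path. On average the two forming bonds stand at 34% of their change in bond order at the transition state of the exo meta path, and at the transition state of the exo meta path, C3-C7 is less advanced than C1-C6. This structure has a synchronicity of 0.55 at the transition state of the exo meta path.

Its endo partner comes next. On average the two forming bonds stand at 34% of their change in bond order at the transition state of the endo meta path, and C1-C6 is further along than C3-C7 at the transition state of the endo meta path. The calculation assigns this structure a synchronicity of 0.62 at the transition state of the endo meta path.

Now the ortho pairing, exo shape. On average the two forming bonds stand at 33% of their change in bond order at the transition state of the exo ortho path, and at the transition state of the exo ortho path, C1-C7 is less advanced than C3-C6. Here the optimised structure has a synchronicity of 0.60 at the transition state of the exo ortho path.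

The endo shape of that pairing remains. On average the two forming bonds stand at 33% of their change in bond order at the transition state of the endo ortho path, and at the transition state of the endo ortho path, C1-C7 is less advanced than C3-C6. This one shows a synchronicity of 0.53 at the transition state of the endo ortho path.

The transition state is early in all four paths.

Now the barriers, pair by pair. The barrier in electronic energy above the separated molecules at ωB97M-V/def2-TZVP//B3LYP-D3(BJ)/def2-SVP in the gas phase of the endo ortho path and that of the endo meta path lie 0.1 kcal/mol apart, which counts as about the same. The endo meta path and the endo ortho path lie too close to name a winner. For the exo ortho path, the barrier in electronic energy above the separated molecules at ωB97M-V/def2-TZVP//B3LYP-D3(BJ)/def2-SVP in the gas phase of the exo ortho path and that of the endo meta path lie 0.4 kcal/mol apart, which counts as about the same. For the exo meta path, the barrier in electronic energy above the separated molecules at ωB97M-V/def2-TZVP//B3LYP-D3(BJ)/def2-SVP in the gas phase of the exo meta path lies 2.5 kcal/mol above that of the endo meta path. The series has a range of 2.5 kcal/mol between the lowest and the highest value of the barrier in electronic energy above the separated molecules at ωB97M-V/def2-TZVP//B3LYP-D3(BJ)/def2-SVP in the gas phase in the series.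

Now the reaction energies. The exo meta path comes to a reaction energy on the exo meta path of -48.8 kcal/mol in electronic energy between the separate, relaxed molecules of the two sides at ωB97M-V/def2-TZVP//B3LYP-D3(BJ)/def2-SVP in the gas phase. The calculation has a reaction energy on the endo meta path of -48.1 kcal/mol in electronic energy between the separate, relaxed molecules of the two sides at ωB97M-V/def2-TZVP//B3LYP-D3(BJ)/def2-SVP in the gas phase. The ortho pairing shows a reaction energy on the exo ortho path of -49.7 kcal/mol in electronic energy between the separate, relaxed molecules of the two sides at ωB97M-V/def2-TZVP//B3LYP-D3(BJ)/def2-SVP in the gas phase. Its endo shape has a reaction energy on the endo ortho path of -49.4 kcal/mol in electronic energy between the separate, relaxed molecules of the two sides at ωB97M-V/def2-TZVP//B3LYP-D3(BJ)/def2-SVP in the gas phase.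

The same four paths also carry a second set of barriers. The exo meta path has a barrier of 9.4 kcal/mol in electronic energy above the separated molecules at B3LYP-D3(BJ)/def2-SVP in the gas phase on the exo meta path. The endo meta path has a barrier of 7.2 kcal/mol in electronic energy above the separated molecules at B3LYP-D3(BJ)/def2-SVP in the gas phase on the endo meta path. The exo ortho path has a barrier of 6.8 kcal/mol in electronic energy above the separated molecules at B3LYP-D3(BJ)/def2-SVP in the gas phase on the exo ortho path. The endo ortho path has a barrier of 6.8 kcal/mol in electronic energy above the separated molecules at B3LYP-D3(BJ)/def2-SVP in the gas phase on the endo ortho path.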